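The forecaster saw the two drawn molecules, the list of bonds that change, and the endo, s-cis layout in which the reacting atoms close a ring of six. It saw no energy, no length and no bond order. The whole step is `Cl[C:2]1=[CH:8][CH:1]=[CH:3]C1.COC(=O)[C:4](Cl)=[CH2:6]>>COC(=O)[C@:4]1(Cl)[C@@:2]2(Cl)C[C@H:3]([CH:1]=[CH:8]2)[CH2:6]1`. To fix the names, partner A is `Cl[C:2]1=[CH:8][CH:1]=[CH:3]C1`, which bears C1, C2, C3 and C8, and partner B is `[CH2:6]=[C:4](Cl)C(=O)OC`, which bears C4 and C6.

The drawings alone say a good deal. The first molecule is a five-membered ring with two double bonds and one methylene group, and C2 carries a chlorine while C3 carries a hydrogen. In the other molecule C4 carries a chlorine and the ester group, and C6 is a plain methylene end. C2-C4 forms and C3-C6 forms. C2-C8 drops to a single bond, C1-C3 drops to a single bond, C4-C6 drops to a single bond, and C8-C1 rises to a double bond. The product is a bridged bicyclic ester with chlorines on two neighbouring carbons.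

From these drawings the forecaster reasoned that the two new bonds would be unequal at the top of the barrier. It reasoned that C2-C4 joins the two carbons that carry the heavy substituents and should therefore stay long. The forecaster thought that nothing on C3 would stand in the way of the methylene end, so that C3-C6 should be the closer contact. On the energy, the forecaster argued that the ester would help by staying conjugated with C4, but that the chlorine on C2 facing the groups on C4 should cost something. It expected a barrier above that of a plain cyclic diene with a simple acrylate. With one bond pictured as advanced and the other as scarcely started, the forecaster judged that the transition state as a whole would be central.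

Now to the optimised saddle point, which has a single imaginary frequency of 490i cm-1. The bond between the two substituted carbons comes out as C2-C4 measuring 2.62 Å at the transition state. On that distance, the forecast of 2.55 Å for C2-C4 came out 0.07 Å too short, which counts as a hit. The bond at the unsubstituted ends appears as C3-C6 measuring 2.00 Å. The forecast of 2.12 Å for C3-C6 came out 0.12 Å too long, which counts as a hit. For scale, the finished product shows C2-C4 measuring 1.58 Å at the product end of the path and C3-C6 measuring 1.56 Å.

Lengths say where the atoms are; how much bonding there is takes another measure, and by bond order is meant the Wiberg bond order in the IAO basis, by charge the IAO charge, at B3LYP-D3(BJ)/def2-SVP. In these terms the bond order of C3-C6 at the transition state, 0.50, is larger than that of C2-C4, 0.19. Within the vibration that carries the system over the top, C3-C6 makes up 86% of the stretching of the two forming bonds in the imaginary mode. Set against the change that each bond has to make, C2-C4 stands at 20% of its change in bond order at the transition state, and C3-C6 stands at 51% of its change in bond order. Across the pair, on average the two forming bonds stand at 35% of their change in bond order. As to where the saddle point lies between the two ends of the path, the blind forecast that the transition state would be central does not hold: the transition state is early.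

Electrons move between the two molecules as well: partner A has given up 0.16 e of charge at the transition state. The orbital energies go with that direction, because the gap from the HOMO of partner B to the LUMO of partner A at B3LYP-D3(BJ)/def2-SVP, 6.4 eV, is larger than the gap from the HOMO of partner A to the LUMO of partner B at B3LYP-D3(BJ)/def2-SVP, 4.4 eV.

What remains is the height of the climb. For the energies, what follows is electronic energy at ωB97M-V/def2-TZVP on geometries from B3LYP-D3(BJ)/def2-SVP in the gas phase wherever nothing else is named, with each barrier counted from the separated molecules. The step ends with a reaction energy of -30.5 kcal/mol in electronic energy between the separate, relaxed molecules of the two sides at ωB97M-V/def2-TZVP//B3LYP-D3(BJ)/def2-SVP in the gas phase. A breakdown of the climb is available at the level of the geometry only: the 14.7 kcal/mol of electronic energy to distort partner A, the 10.6 kcal/mol of electronic energy to distort partner B and the electronic interaction energy of -20.3 kcal/mol between them add up to the barrier of 5.0 kcal/mol in electronic energy above the separated molecules at B3LYP-D3(BJ)/def2-SVP in the gas phase. With the energy refined on the same geometry, the calculation gives a 12.5 kcal/mol barrier in electronic energy above the separated molecules at ωB97M-V/def2-TZVP//B3LYP-D3(BJ)/def2-SVP in the gas phase. Against that figure, the blind forecast of 19.0 kcal/mol for the barrier in electronic energy above the separated molecules at ωB97M-V/def2-TZVP//B3LYP-D3(BJ)/def2-SVP in the gas phase came out 6.5 kcal/mol too high.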